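In `C[C:3](=O)[O:8][N-:7][C:4](=[O:6])[C:9]1(CC#N)CCC1>>C[C:3](=O)[O-:8].N#CC[C:9]1([N:7]=[C:4]=[O:6])CCC1` the formal negative charge of the reactant sits on N7. That nitrogen has two neighbours: the carbonyl carbon C4, and O8, which carries the acetyl carbon C3. On its other side, C4 is bound to C9. The reactant also holds a four-membered carbon ring. C9 belongs to that ring and carries the cyanomethyl group.

As drawn, from left to right, this step is a Lossen rearrangement of an O-acyl hydroxamate anion to an isocyanate and a carboxylate ion.

The drawn structures fix the bookkeeping: C9-C4 breaks, N7-O8 breaks and C9-N7 forms, while C4-N7 rises to a double bond. They leave the timing open. From here on, by bond order is meant the Wiberg bond order in the IAO basis, by charge the IAO charge, at B3LYP-D3(BJ)/ma-def2-SVP (with p functions on hydrogen). What does the saddle point between these structures look like, and how far has each of the three bonds come there?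

The optimised structure has 2.09 Å for C9-N7 and 1.79 Å for C9-C4 and 2.14 Å for N7-O8 at the transition state, with a single imaginary frequency of 518i cm-1. In that mode, N7-O8 makes up 49% of the stretching of the three forming and breaking bonds in the imaginary mode. For comparison, the reactant has C9-C4 at 1.53 Å at the reactant end of the path and N7-O8 at 1.45 Å. In bond orders, the bond order of C9-C4 at the transition state, 0.52, is larger than that of N7-O8, 0.26. N7-O8 has made 71% of its change in bond order at the transition state. C9-C4 has made 45% of its change in bond order, and C9-N7 has made 27% of its change in bond order. On average the three forming and breaking bonds stand at 48% of their change in bond order, and the saddle point is central.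

Does the departure of the carboxylate wait for the new bond to nitrogen? In the calculation, along the path C9-N7 lags behind N7-O8, and along the path the bonds change in one stage.

Which atom takes up negative charge as N7-O8 parts? The reactant has O8 with a charge of -0.28 e at the reactant end of the path, and the saddle point has O8 with a charge of -0.58 e at the transition state. On the nitrogen side, the reactant has N7 with a charge of -0.40 e at the reactant end of the path, and the saddle point has N7 with a charge of -0.30 e at the transition state.

How high does this saddle point lie, and where does the step end? Here, unless the sentence names something else, read every energy as electronic energy at M06-2X/def2-TZVP on geometries from B3LYP-D3(BJ)/ma-def2-SVP (with p functions on hydrogen) in a conductor-like polarizable continuum model of water and every barrier as measured from the minimum at the reactant end of the path; the geometries were optimised in that medium too. The calculation gives a barrier of 32.8 kcal/mol above the minimum at the reactant end of the path, in electronic energy at M06-2X/def2-TZVP//B3LYP-D3(BJ)/ma-def2-SVP (with p functions on hydrogen) in a conductor-like polarizable continuum model of water. The step ends with a -33.0 kcal/mol reaction energy between the minima at the two ends of the path, in electronic energy at M06-2X/def2-TZVP//B3LYP-D3(BJ)/ma-def2-SVP (with p functions on hydrogen) in a conductor-like polarizable continuum model of water.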